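`COc1ccc([N:9]=[N+:5]=[N-:8])cc1.CS[C:3]#[CH:6]`

Student: What does the group on C3 do to this ring closure between an azide and an alkyne, with methylthio in one reaction and methoxy in the other?

Tutor: Begin with what stays the same. Both reactions use the azide `COc1ccc([N:9]=[N+:5]=[N-:8])cc1`, in which N9 is the nitrogen bonded to the benzene ring and N8 is the terminal nitrogen. Both alkynes carry a hydrogen on C6 and a group on C3. Written with its labels, the methylthio reaction is `COc1ccc([N:9]=[N+:5]=[N-:8])cc1.CS[C:3]#[CH:6]>>COc1ccc(-[n:9]2[n:5][n:8][c:3](SC)[cH:6]2)cc1`. The methoxy reaction runs the same way with `[CH:6]#[C:3]OC` as the alkyne, under the same labels. In both, N9-C6 forms and N8-C3 forms. Each product carries a new five-membered ring of three nitrogens and two carbons.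

Now the one change. The group on C3 is methylthio in one member and methoxy in the other, and the methyl end is common to both. The atom that differs, sulfur or oxygen, is bonded directly to C3, and C3 is itself an atom that takes a new bond. How high is the barrier in each member? What happens at each new bond at the transition state?

A word on the energies: unless something else is named, barriers are counted from the separated molecules and given in electronic energy, in the gas phase, at ωB97M-V/def2-TZVP//B3LYP-D3(BJ)/def2-SVP. In the calculation, going from the methoxy member to the methylthio member lowers the barrier in electronic energy above the separated molecules at ωB97M-V/def2-TZVP//B3LYP-D3(BJ)/def2-SVP in the gas phase by 3.5 kcal/mol, from 21.9 kcal/mol to 18.4 kcal/mol.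

Next, the transition states. By bond order is meant the Wiberg bond order in the IAO basis, at B3LYP-D3(BJ)/def2-SVP. The group stands on C3. The bond to look at now is N8-C3. Set side by side, the two members are about the same in the N8-C3 distance, the share of its change in bond order that N9-C6 has made and the share of its change in bond order that N8-C3 has made, all at the transition state.

Now the other new bond, N9-C6, at the carbon that bears the hydrogen. On this bond, N9-C6 at the transition state of the methylthio member, 2.14 Å, is shorter than that bond at the transition state of the methoxy member, 2.21 Å.

Within one member, how do the two new bonds stand against each other? By length, N8-C3 at the transition state of the methylthio member, 2.24 Å, is longer than N9-C6, 2.14 Å. In the other member, N8-C3 at the transition state of the methoxy member, 2.26 Å, is longer than N9-C6, 2.21 Å. Measured by how far each has come, N9-C6 and N8-C3 are about equally far along at the transition state of the methylthio member, and at the transition state of the methoxy member, N9-C6 and N8-C3 are about equally far along.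

How far along the path does the saddle point stand? The transition state is early in both members.

Where does the step end? The reaction energy in electronic energy between the separate, relaxed molecules of the two sides at ωB97M-V/def2-TZVP//B3LYP-D3(BJ)/def2-SVP in the gas phase for the methylthio member, -72.0 kcal/mol, is higher than that for the methoxy member, -80.6 kcal/mol.

Does the barrier go along with the N9-C6 distance at the transition state?

In this pair the lower barrier in electronic energy above the separated molecules at ωB97M-V/def2-TZVP//B3LYP-D3(BJ)/def2-SVP in the gas phase goes with the shorter N9-C6 distance at the transition state.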